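Bonds to track, by label, in `C=[C:5]1[O:9][C:8](=O)[C@@:2]1(C)C(=O)C(F)(F)F>>C=[C:5]=[O:9].C[C:2](C(=O)C(F)(F)F)=[C:8]=O`: C2-C5 and C8-O9 are the two that break. The step drawn here, read from left to right, is a [2+2] cycloreversion of a 4-alkylidene beta-lactone to two ketenes.

Notes on the left side: it is one molecule, `C=[C:5]1[O:9][C:8](=O)[C@@:2]1(C)C(=O)C(F)(F)F`, and its four-membered ring runs C2, C8, O9, C5, with O9 as the only ring oxygen. C5 carries an exocyclic methylene, attached by a carbon-carbon double bond. C8 carries a carbonyl oxygen, which makes the ring a lactone. C2 is the one drawn stereocentre, and it holds a methyl group and a trifluoroacetyl group.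

Right side: two molecules. One is `C=[C:5]=[O:9]`, the unsubstituted ketene, with C5 as its central carbon, the methylene on one side and O9 on the other. The other is `C[C:2](=[C:8]=O)C(=O)C(F)(F)F`, a disubstituted ketene with C8 as its central carbon and C2 as its substituted end.

No new connection appears between atoms that were unbonded on the left. C2-C8 rises to a double bond, and O9-C5 rises to a double bond. C2 has three neighbours on the right, and its stereocentre is gone.

The comparison is of electronic energies in the gas phase; by reaction energy is meant the difference between the separate, relaxed molecules of the two sides; the geometries come from B3LYP-D3(BJ)/def2-SVP and stay the same at both levels. This step's reaction energy is 11.6 kcal/mol at B3LYP/def2-SVP and 16.9 kcal/mol at B3LYP-D3(BJ)/def2-SVP: the reaction energy shifts by +5.3 kcal/mol. Over 54 counted steps of this class, the shift has a median of +3.9 kcal/mol, eight of ten from +3.2 kcal/mol to +5.5 kcal/mol; this step, one of those counted, lies inside that span. Given a further step of the class, add 3.9 kcal/mol to the value at B3LYP/def2-SVP, and the result estimates that step's reaction energy at B3LYP-D3(BJ)/def2-SVP, allowing 1.6 kcal/mol, as far as that span reaches from the median; the margin tells how well the one level can stand in for the other in this class, not how accurate either is. For this step the rule yields 11.6 kcal/mol plus 3.9 kcal/mol, that is 15.5 kcal/mol; the calculation at B3LYP-D3(BJ)/def2-SVP has 16.9 kcal/mol; the two values lie 1.4 kcal/mol apart, inside the margin.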